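A: How much of the new ring bond is in place when this step reaches its top?

B: Start from the drawing, then. What are we looking at?

A: The step is `COC(OC)[C:3]#[N+:1][N-:2]/[CH:4]=[CH:5]/C>>COC(OC)[C:3]1=[N:1][N:2]=[CH:4][C@H:5]1C`.

A: The step drawn here, read from left to right, is a 1,5-electrocyclisation of an N-vinyl nitrile imine.

B: What has to change between the two sides?

A: One bond forms, C3-C5, and it joins the two ends of the chain C3, N1, N2, C4, C5. The product has a five-membered ring. C3-N1 drops to a double bond. C4-C5 drops to a single bond. N2-C4 rises to a double bond.

B: And what sits on the reacting atoms?

A: C3 carries the dimethoxymethyl group. C5 carries a methyl group and a hydrogen, and it is a stereocentre in the product as drawn. C4 carries a hydrogen. In the reactant, N1 has the formal plus charge and N2 the formal minus charge.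

B: That leaves three questions. How long is the new bond at the saddle point? How far have the other bonds moved? Does charge shift on C3 or C5 on the way there?

A: Bond orders are Wiberg bond orders in the IAO basis and charges are IAO charges, at B3LYP-D3(BJ)/def2-SVP. The optimised saddle point has a C3-C5 distance of 2.40 Å at the transition state, set against a C3-C5 distance of 1.50 Å at the product end of the path. Its new bond shows a C3-C5 bond order of 0.32 at the transition state. C3-C5 has covered 26% of the way to its product bond order.

B: So where does that place the saddle point?

A: The transition state is early.

B: And the bonds along the chain?

A: The computed structure has a C3-N1 bond order of 2.01 at the transition state, an N2-C4 bond order of 1.35 and an N2-N1 bond order of 1.35. The old vinyl bond stands at a C4-C5 bond order of 1.53.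

B: The charges on the two ends?

A: The calculation has -0.07 e on C3 at the reactant end of the path and 0.00 e on C3 at the transition state. The other end carries -0.17 e on C5 at the reactant end of the path and -0.18 e on C5 at the transition state.

B: Does anything interrupt the path between the two ends?

A: The path has a single stage.

B: How high is the climb, then?

A: Unless something else is named, barriers are counted from the reactant at its lowest located minimum and given in electronic energy with zero-point energy, in the gas phase, at ωB97M-V/def2-TZVP//B3LYP-D3(BJ)/def2-SVP. In the calculation, one set of structures, the saddle point and the minima on both sides as optimised at B3LYP-D3(BJ)/def2-SVP, gives a barrier in electronic energy with zero-point energy above the reactant at its lowest located minimum in the gas phase of 15.9 kcal/mol at B3LYP-D3(BJ)/def2-SVP, 15.5 kcal/mol at B3LYP-D3(BJ)/def2-TZVP, 15.6 kcal/mol at M06-2X/6-311+G(d,p), 14.5 kcal/mol at ωB97X-D/6-311+G(d,p) and 13.3 kcal/mol at ωB97M-V/def2-TZVP.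

B: What happens with a continuum around the molecule?

A: As computed, going from the gas phase to a conductor-like polarizable continuum model of acetonitrile at B3LYP-D3(BJ)/def2-SVP, in electronic energy, lowers the barrier, counted from the reactant at its lowest located minimum, by 1.1 kcal/mol. With the second model, going from the gas phase to the SMD (solvation model based on density) continuum model of acetonitrile at B3LYP-D3(BJ)/def2-SVP, in electronic energy, moves the barrier, counted from the reactant at its lowest located minimum, by 0.9 kcal/mol: the two values count as about the same.

B: Where does the step end?

A: The calculation closes the ring with a reaction energy of -50.0 kcal/mol between the reactant and the product, each at its lowest located minimum, in electronic energy with zero-point energy at ωB97M-V/def2-TZVP//B3LYP-D3(BJ)/def2-SVP in the gas phase.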